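Start with what is drawn: `C[C:5]#[CH:4].COC(=O)C[S:9][OH:8]>>COC(=O)C[S@@:9]([C:5](C)=[CH2:4])=[O:8]`. Partner A is `[CH:4]#[C:5]C`, which bears C4 and C5, and partner B is `COC(=O)C[S:9][OH:8]`, which bears H8, O8 and S9. On one side of the triple bond, C5 carries a methyl group; on the other, C4 carries a single hydrogen. S9 carries a methylene group, and that methylene is joined to the ester group. O8 sits between S9 and H8.

The step drawn here, read from left to right, is a syn addition of a sulfenic acid to an alkyne over five centres, giving the vinyl sulfoxide.

What has to change? C4-H8 forms, C5-S9 forms and O8-H8 breaks, so two bonds form and one breaks. The triple bond C4-C5 is drawn as a double bond on the right. S9 and O8 stay joined on both sides, drawn single on the left and double on the right. The drawing leaves the rest open. Is there an intermediate on the way? How far has each bond come at the saddle point? Which partner gives up electrons? How high is the climb, and where does it end?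

Take the intermediate first: the path runs in one stage. The optimised saddle point has C4-H8 at 1.39 Å and C5-S9 at 2.45 Å and O8-H8 at 1.20 Å at the transition state. The two ends of the path give the scale, with O8-H8 at 0.98 Å at the reactant end of the path, and then C4-H8 at 1.09 Å at the product end of the path and C5-S9 at 1.83 Å.

Distances alone leave the progress of each bond unmeasured, so bond orders are needed. Charges are IAO charges and bond orders are Wiberg bond orders in the IAO basis, at B3LYP-D3(BJ)/def2-SVP. C4-H8 has covered 42% of the way to its product bond order at the transition state, C5-S9 has covered 40% of the way to its product bond order, and O8-H8 has covered 43% of the way to its product bond order. Is H8 ever free of both O8 and C4, or do its two bonds move in concert? Along the path O8-H8 and C4-H8 change together. And the sulfur end? O8-H8 and C5-S9 are about equally far along at the transition state. Where does this structure lie between reactant and product? The three forming and breaking bonds have made 42% of their change in bond order on average at the transition state, and the saddle point is central.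

Now the direction of electron flow. Partner B has given up 0.09 e of charge at the transition state, and partner A has taken up 0.09 e of charge at the transition state. On the orbital side, the gap from the HOMO of partner B to the LUMO of partner A at B3LYP-D3(BJ)/def2-SVP, 7.6 eV, is larger than the gap from the HOMO of partner A to the LUMO of partner B at B3LYP-D3(BJ)/def2-SVP, 6.8 eV.

The height still has to be settled. For this, what follows is electronic energy at M06-2X/def2-TZVP on geometries from B3LYP-D3(BJ)/def2-SVP in the gas phase, with each barrier counted from the separated molecules, wherever nothing else is named. Does the height hang on the method? Level after level on the same structures (the saddle point and the minima on both sides, from B3LYP-D3(BJ)/def2-SVP), the barrier in electronic energy above the separated molecules in the gas phase reads 8.8 kcal/mol at B3LYP-D3(BJ)/def2-SVP, 8.2 kcal/mol at B3LYP-D3(BJ)/6-31G(d), 18.5 kcal/mol at M06-2X/6-311+G(d,p), 15.6 kcal/mol at ωB97M-V/def2-TZVP and 16.4 kcal/mol at M06-2X/def2-TZVP. Where does the step end? It closes with a reaction energy of -24.5 kcal/mol between the separate, relaxed molecules of the two sides, in electronic energy at M06-2X/def2-TZVP//B3LYP-D3(BJ)/def2-SVP in the gas phase.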